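Shown `CCOc1cc[c:4]([O:3]/[C:9](C(F)(F)F)=[N:5]/C)cc1>>CCOc1cc[c:4]([N:5](C)[C:9](C(F)(F)F)=[O:3])cc1`, the forecaster thought of an aryl group moving from oxygen to nitrogen. As drawn, from left to right, this step is a Chapman rearrangement.

What can be read off the drawing before anyone guesses? On the left, C4 is a ring carbon that carries O3, and an ethoxy group stands para to it. O3 is joined to C9, which bears the trifluoromethyl group and is double-bonded to N5, and N5 carries a methyl group. On the right, C4-N5 forms and C4-O3 breaks, while O3-C9 rises to a double bond and C9-N5 drops to a single bond.

How might those changes come about? The forecaster pictured a substitution at C4, with N5 attacking and O3 leaving inside a cycle of C4, O3, C9 and N5. What would that cost? The forecaster expected the cost to come from that cycle and from the disturbance of the ring at C4. Would the substituents help? The forecaster reasoned that the ethoxy group would make C4 a poorer electrophile by donating into the ring. It reasoned that the trifluoromethyl group would make N5 a weaker nucleophile, and that it would make O3 a somewhat better leaving group. The forecaster concluded that the substituents would push the barrier upward on balance. How long should the two bonds at C4 be? The forecaster expected the cycle to hold them at comparable lengths, with the forming bond slightly the longer because the nucleophile would be weak. The forecaster judged that a strongly exothermic step would have a central transition state.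

An energy means nothing until its terms are fixed: what follows is electronic energy at PBE0-D3(BJ)/def2-TZVP on geometries from B3LYP-D3(BJ)/def2-SVP in the gas phase wherever nothing else is named, with each barrier counted from the reactant at its lowest located minimum. How much separates the two ends? The calculation assigns the step a -22.6 kcal/mol reaction energy in electronic energy between the separate, relaxed molecules of the two sides at PBE0-D3(BJ)/def2-TZVP//B3LYP-D3(BJ)/def2-SVP in the gas phase. And how high is the climb between them? For that it arrives at a barrier in electronic energy above the reactant at its lowest located minimum at PBE0-D3(BJ)/def2-TZVP//B3LYP-D3(BJ)/def2-SVP in the gas phase that comes to 44.4 kcal/mol. The blind forecast of 42.0 kcal/mol for the barrier in electronic energy above the reactant at its lowest located minimum at PBE0-D3(BJ)/def2-TZVP//B3LYP-D3(BJ)/def2-SVP in the gas phase came out 2.4 kcal/mol too low.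

Is there one saddle point to examine? The optimised structure has a single imaginary frequency of 630i cm-1, and the path has a single stage.

Now the geometry, starting with the ends of the path, which have C4-O3 measuring 1.39 Å at the reactant end of the path and C4-N5 measuring 1.44 Å at the product end of the path. What does the incoming nitrogen do at the saddle point? The calculation has C4-N5 measuring 1.95 Å at the transition state. The forecast of 2.00 Å for C4-N5 came out 0.05 Å too long, which counts as a hit. And the departing oxygen? Here the optimised structure shows C4-O3 measuring 1.83 Å. The forecast of 1.90 Å for C4-O3 came out 0.07 Å too long, which counts as a hit. Which bond carries the motion across the saddle? Of the stretching of the two forming and breaking bonds in the imaginary mode, C4-O3 makes up 60%.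

How far have the bonds come? Answering that takes a second measure, and by bond order is meant the Wiberg bond order in the IAO basis, by charge the IAO charge, at B3LYP-D3(BJ)/def2-SVP. The saddle point has C4-N5 with a bond order of 0.44 at the transition state and C4-O3 with a bond order of 0.48. What of the two bonds inside the imidate unit? There the calculation has O3-C9 with a bond order of 1.33 and C9-N5 with a bond order of 1.58. Measured against the two ends of the path, C4-N5 stands at 45% of its change in bond order, and C4-O3 stands at 50% of its change in bond order. On average the two forming and breaking bonds stand at 48% of their change in bond order. As for the look of the saddle point, the blind forecast that the transition state would be central holds: the saddle point is central.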